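On seeing `C[C@@H:4]([CH2:3][N:7](C)C)[O:6]N` beside `C[C@H:4]([CH2:3][O:6]N)[N:7](C)C`, the forecaster thought of an exchange of two substituents between neighbouring saturated carbons. The drawn structures say what must happen. In the reactant the dimethylamino nitrogen N7 is bonded to the methylene carbon C3, and the aminooxy oxygen O6 is bonded to C4, the carbon that carries the methyl group. In the product the two groups have changed places. C3-N7 breaks and C4-O6 breaks, while C4-N7 forms and C3-O6 forms; the four reacting atoms make up a ring of four atoms at the transition state.

The forecaster pictured both migrating groups partly bonded to both carbons at the crossing point. It reasoned that two sigma bonds would have to break while two others form across the same carbon-carbon bond. It argued that no pi system would be available to take up the delocalized electrons there. In the forecaster's view neither nitrogen nor oxygen should leave readily on its own, and the lone pairs on N7 and O6 were expected to help only somewhat. On these arguments the forecaster expected a very demanding climb. The forecaster judged that reactant and product should lie close in energy, and it inferred that the making and breaking of bonds would balance near the midpoint of the path. The two forming bonds were expected to be stretched well beyond ordinary single bonds at that point. The forecaster thought the bond to oxygen would be the shorter of the two, since it assumed that oxygen is the smaller atom.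

The geometry comes first. The reactant minimum has a C4-O6 distance of 1.43 Å at the reactant end of the path and a C3-N7 distance of 1.45 Å. At the saddle point the optimised structure shows a C4-N7 distance of 1.72 Å at the transition state. The forecast of 2.10 Å for C4-N7 was 0.38 Å too long. For the other new bond the computed geometry has a C3-O6 distance of 2.19 Å. On this contact to oxygen, the forecast of 2.00 Å for C3-O6 was 0.19 Å too short. The two bonds being given up stand at a C4-O6 distance of 2.39 Å and a C3-N7 distance of 1.67 Å.

How far has each bond come? Here by bond order is meant the Wiberg bond order in the IAO basis, by charge the IAO charge, at B3LYP-D3(BJ)/def2-SVP. For the two bonds at C4, C4-O6 stands at 89% of its change in bond order at the transition state, and C4-N7 stands at 64% of its change in bond order. For the two bonds at C3, C3-N7 stands at 34% of its change in bond order, and C3-O6 stands at 18% of its change in bond order. Over the whole ring, the four forming and breaking bonds have made 51% of their change in bond order on average. As to where the saddle point lies on the path, the blind forecast that the transition state would be central holds: the transition state is central.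

The energy remains. By convention, what follows is electronic energy at ωB97M-V/def2-TZVP on geometries from B3LYP-D3(BJ)/def2-SVP in the gas phase wherever nothing else is named, with each barrier counted from the minimum at the reactant end of the path. Between the two minima the calculation gives a reaction energy of 3.8 kcal/mol in electronic energy between the minima at the two ends of the path at ωB97M-V/def2-TZVP//B3LYP-D3(BJ)/def2-SVP in the gas phase. At this level the reaction is somewhat more uphill than the forecaster's guess of close energies suggested. The climb to the four-membered saddle point is a barrier in electronic energy above the minimum at the reactant end of the path at ωB97M-V/def2-TZVP//B3LYP-D3(BJ)/def2-SVP in the gas phase that comes to 83.7 kcal/mol. The blind forecast of 50.0 kcal/mol for the barrier in electronic energy above the minimum at the reactant end of the path at ωB97M-V/def2-TZVP//B3LYP-D3(BJ)/def2-SVP in the gas phase was 33.7 kcal/mol too low.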